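`Cl[C:1]#[N+:8][O-:2].CN(C)[C:6]#[N:7]`

Chlorine sits on C1 of the nitrile oxide and a dimethylamino group sits on C6 of the cyano group in `Cl[C:1]#[N+:8][O-:2].CN(C)[C:6]#[N:7]>>CN(C)[c:6]1[o:2][n:8][c:1](Cl)[n:7]1`. As drawn, from left to right, this step is a 1,3-dipolar cycloaddition of a nitrile oxide to a cyano group. The left side holds two separate molecules. In the nitrile oxide, C1 is triple-bonded to N8, which carries a formal positive charge, and the formal negative charge lies on the terminal oxygen O2. In the other molecule, C6 is triple-bonded to the terminal nitrogen N7. The right side holds one neutral molecule, built on a ring of five atoms: C1, N7, C6, O2 and N8. Two bonds are new there: C1-N7 joins the carbon of the nitrile oxide to the nitrogen of the cyano group, and O2-C6 joins the oxygen of the nitrile oxide to the cyano carbon. The two carbon-nitrogen triple bonds of the left side are drawn as bonds of the ring on the right side. The formal charges on N8 and O2 are gone as well. In this class two molecules become one; the geometries, the harmonic frequencies and the energies all come from one level, B3LYP-D3(BJ)/def2-SVP in the gas phase; both reaction energies are differences between the separate, relaxed molecules of the two sides, product side less reactant side. For this step the calculation gives a reaction energy of -74.0 kcal/mol in electronic energy and of -69.9 kcal/mol with zero-point energy: its correction is +4.1 kcal/mol. The correction is a change in zero-point energy, the energy that every vibration keeps even at absolute zero: one molecule made from two has more vibrations than the two had together. Over all 22,029 computed steps in which two molecules become one, whatever their class, none larger than 28 non-hydrogen atoms, the middle one of the corrections is +4.5 kcal/mol; four in five stay between +3.4 kcal/mol and +5.6 kcal/mol; without a class to go by, the estimate is the electronic reaction energy plus 4.5 kcal/mol, give or take 1.1 kcal/mol. That count is mostly of cycloadditions, though, and a whole class of any kind can lie outside its margin. In this one class 66 steps are counted: median correction +4.1 kcal/mol, four fifths of them between +3.7 kcal/mol and +5.3 kcal/mol; this step lies inside that range. On a further step of the class the estimate of the reaction energy with zero-point energy is its electronic reaction energy plus 4.1 kcal/mol, give or take 1.2 kcal/mol, as far as that range reaches from the median; it is the correction's spread that the margin measures: how accurate the reaction energy is at this level is another matter. On this step, by the count of molecules alone, -74.0 kcal/mol plus 4.5 kcal/mol gives -69.5 kcal/mol, 0.4 kcal/mol from the computed -69.9 kcal/mol: inside the count's margin of 1.1 kcal/mol. With the class's median, -74.0 kcal/mol plus 4.1 kcal/mol, the estimate for this step, -69.9 kcal/mol, meets the computed value to the tenth; the nearer estimate is the class's.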